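Which bonds have to be made in `N#CC[N:2]=[N+:1]=[N-:9].CS[C:3]#[CH:5]>>CS[c:3]1[n:9][n:1][n:2](CC#N)[cH:5]1`? Two bonds form, N2-C5 and N9-C3. As drawn, from left to right, this step is a 1,3-dipolar cycloaddition of an azide to an alkyne. What are the two molecules? The left one is cyanomethyl azide: a chain of three nitrogens, N2, N1 and N9, with N1 in the middle carrying the formal positive charge and N9 at the end carrying the formal negative charge. N2 is the nitrogen that bears the substituent, a methylene group with a cyano group on it. The right one is an alkyne with its triple bond between C3 and C5. C3 bears a sulfur atom, and that sulfur carries a methyl group. C5 bears a hydrogen atom, so this is a terminal alkyne. Which end meets which end? Read the labels: the substituted nitrogen N2 bonds to C5, the carbon with the hydrogen, and the terminal nitrogen N9 bonds to C3, the carbon with the sulfur. Does any bond break outright? None does. Three links stay in place with a new character: C5-C3 is a triple bond in the alkyne and a ring bond in the product, and N1-N2 and N1-N9 are drawn as double bonds in the azide and are ring bonds in the product. What is new in the product? You get a five-membered triazole ring made of C3, N9, N1, N2 and C5. N9 and N1 are bare ring nitrogens, N2 bears the cyanomethyl group, C3 the methylthio group and C5 its hydrogen. Electronic energies in the gas phase, barriers from the separated molecules; both levels on geometries from B3LYP-D3(BJ)/def2-SVP. From B3LYP/def2-SVP to B3LYP-D3(BJ)/def2-SVP this step's barrier goes from 17.8 kcal/mol to 12.4 kcal/mol: by -5.4 kcal/mol. The 125 steps of its class computed alike show -6.6 kcal/mol in the median for that change, eight of ten between -8.0 kcal/mol and -5.2 kcal/mol: this step lies inside that span. In eight of ten or more of these steps the class's median, added to the barrier at B3LYP/def2-SVP, gave the barrier at B3LYP-D3(BJ)/def2-SVP to within 1.4 kcal/mol: on a next step of the class computed alike allow for that much. Tried on this step: 11.2 kcal/mol expected, 12.4 kcal/mol found at B3LYP-D3(BJ)/def2-SVP: off by 1.2 kcal/mol, inside the allowance.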